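The drawing tells what sits at each reacting atom: `CC[CH:5]=[N+:9]=[N-:2].C[C:1]#[C:7]C(F)F>>CC[C@H:5]1[N:9]=[N:2][C:7](C(F)F)=[C:1]1C`. As drawn, from left to right, this step is a 1,3-dipolar cycloaddition of a diazo compound to an alkyne. In the diazo compound, C5 is the carbon end of the diazo unit. It carries an ethyl group and one hydrogen, and it is double-bonded to the central nitrogen N9, which is bonded to the terminal nitrogen N2. N9 bears the formal positive charge and N2 the formal negative charge. The alkyne has its triple bond between C1 and C7, with a methyl group on C1 and a difluoromethyl group on C7. Two bonds form: C5-C1 joins the diazo carbon to the alkyne carbon with the methyl group, and N2-C7 joins the terminal nitrogen to the alkyne carbon with the difluoromethyl group. C5-N9 drops to a single bond, and C1-C7 drops to a double bond. The product is a neutral five-membered ring, and C5 in it is a saturated stereocentre that keeps the ethyl group and its hydrogen. On geometries from B3LYP-D3(BJ)/def2-SVP throughout: electronic energies in the gas phase, with barriers from the complex of the two partners. This step's barrier reads 16.7 kcal/mol at B3LYP-D3(BJ)/def2-SVP and 16.6 kcal/mol at B3LYP-D3(BJ)/def2-TZVP, a move by -0.1 kcal/mol. In its class 54 steps are computed alike, median move +0.7 kcal/mol; the middle eight tenths reach from 0.0 kcal/mol to +1.2 kcal/mol: this step lies under the lower end of that span. For a next step computed alike expect the barrier at B3LYP-D3(BJ)/def2-TZVP within 0.7 kcal/mol of its barrier at B3LYP-D3(BJ)/def2-SVP plus the class's median: for eight of ten or more of the counted steps the allowance was enough. This step's own barriers, 16.7 kcal/mol at B3LYP-D3(BJ)/def2-SVP and 16.6 kcal/mol at B3LYP-D3(BJ)/def2-TZVP, differ by 0.1 kcal/mol; with the median added the sum reads 17.4 kcal/mol and misses by 0.8 kcal/mol: outside the allowance; on this step the median added makes the miss larger, not smaller. This step belongs to the 54 steps counted.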